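The drawing to read is `c1ccc(-n2c(=O)c(CCCC)c(O)c3c2[n:6]cnc3)cc1.C=C[CH2:8][Br:4]>>c1(n(c2[n+:6](cncc2c(c1CCCC)O)[CH2:8]C=C)-c1ccccc1)=O.[Br-:4]`. N6 is a ring nitrogen with no substituent, bonded on one side to a ring carbon that bears one hydrogen and on the other to a fusion carbon. That fusion carbon also carries the ring nitrogen with the phenyl group. The substrate has two fused six-membered rings, and the butyl, hydroxyl and carbonyl groups all stand on the ring that holds the phenyl-bearing nitrogen. In the allyl bromide, C8 is a methylene carbon with bromine on it and a vinyl group beside it. In the product N6 carries C8 and a formal positive charge, and bromine appears as bromide. So N6-C8 forms and C8-Br4 breaks. The change drawn is an SN2 attack on an alkyl halide by a pyridine-type ring nitrogen. How high is the barrier of this step? And since one saddle point can be quoted in several ways, which kind of energy is meant, and counted from what? To fix terms, counting starts at the separate molecules, with gas-phase electronic energy, if nothing else is said. The origin of both geometries and energies is OrbMol v2, a neural network potential. On those terms this step carries a 34.3 kcal/mol barrier, in electronic energy, above the isolated molecules. The treatment of low modes after Grimme gives each vibration an entropy between that of a harmonic oscillator and that of a free rotor, the softer the vibration the closer to the rotor, while zero-point energy and enthalpy stay harmonic. With free energy taken that way, the same saddle point shows a 48.5 kcal/mol barrier, in free energy (1 atm, 298 K, Grimme's treatment of low modes), above the separate molecules. The barrier from the isolated molecules grows by 14.2 kcal/mol once free energy replaces electronic energy. Now the zero of the count. Two partners offer two zeros: the molecules kept apart, or the pair they make on meeting. Back in electronic energy, the pair gives a 41.6 kcal/mol barrier, in electronic energy, above the partners' complex. The electronic barrier is 7.3 kcal/mol higher from the partners' complex than from the isolated molecules. In free energy the same saddle point shows a 42.5 kcal/mol barrier, in free energy, above the two partners' complex. The barrier rests on one initial conformer. The potential stands in for ωB97M-V/def2-TZVPD.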